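What is the barrier of the step `[N-:9]=[N+:4]=[O:6].CN(C)C(=O)[CH:5]=[CH2:2]>>CN(C)C(=O)[C@H:5]1[O:6][N:4]=[N:9][CH2:2]1`, and how far does the number differ from one level of theory to another?

The bonds change in a ring of five atoms at the saddle point: O6, N4, N9, C2 and C5. As drawn, from left to right, this step is a 1,3-dipolar cycloaddition of nitrous oxide to an alkene. Two bonds form: O6-C5 joins the oxygen of `[N-:9]=[N+:4]=[O:6]` to C5, which carries the dimethylamide group, and N9-C2 joins the terminal nitrogen to C2, the methylene end of `[CH2:2]=[CH:5]C(=O)N(C)C`. As drawn, O6-N4 and C5-C2 each drop to a single bond. At the saddle point the non-reacting carbonyl group on C5 is s-cis, its oxygen on the same side of its bond to C5 as the double bond C5-C2.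

The saddle point and the minima on both sides were optimised at B3LYP-D3(BJ)/def2-SVP in the gas phase; every other level is a single point on those geometries. Two questions are open. What does the dispersion term do to the barrier? What does going to PBE0-D3(BJ)/def2-TZVP do to it?

For the energies that answer them, unless something else is named, an energy here is an electronic energy at B3LYP-D3(BJ)/def2-SVP in the gas phase and a barrier is counted from the separated molecules. At B3LYP-D3(BJ)/def2-SVP, in electronic energy, the D3(BJ) dispersion term lowers the barrier, counted from the separated molecules, by 4.7 kcal/mol. The remaining level names a different functional and a different basis set. In the calculation, going from B3LYP-D3(BJ)/def2-SVP to PBE0-D3(BJ)/def2-TZVP//B3LYP-D3(BJ)/def2-SVP, in electronic energy in the gas phase, raises the barrier, counted from the separated molecules, by 2.6 kcal/mol.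

Now the barriers themselves, in the same order of levels. For this saddle point, keeping the structures of the saddle point and of the minima on both sides as B3LYP-D3(BJ)/def2-SVP gave them, the barrier in electronic energy above the separated molecules in the gas phase is 21.1 kcal/mol at B3LYP-D3(BJ)/def2-SVP, 25.8 kcal/mol at B3LYP/def2-SVP and 23.7 kcal/mol at PBE0-D3(BJ)/def2-TZVP.

What energy separates the two sides of the step? The calculation gives a reaction energy of -8.7 kcal/mol between the separate, relaxed molecules of the two sides, in electronic energy at B3LYP-D3(BJ)/def2-SVP in the gas phase. The first single point yields a reaction energy of -4.7 kcal/mol between the separate, relaxed molecules of the two sides, in electronic energy at B3LYP/def2-SVP//B3LYP-D3(BJ)/def2-SVP in the gas phase. The second single point yields a reaction energy of -11.4 kcal/mol between the separate, relaxed molecules of the two sides, in electronic energy at PBE0-D3(BJ)/def2-TZVP//B3LYP-D3(BJ)/def2-SVP in the gas phase.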